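`COC(OC)[C:7]1=[CH:3][CH:6]=[CH:1][C@@H:8]1[B:2](C)C>>COC(OC)[C:7]1=[CH:8][C@@H:1]([B:2](C)C)[CH:6]=[CH:3]1`

`C[B:2](C)[C@H:8]1[CH:1]=[CH:6][CH:3]=[C:7]1Br>>C[B:2](C)[C@@H:1]1[CH:8]=[C:7](Br)[CH:3]=[CH:6]1`

Read from left to right, both reactions drawn here are of one class: each is a [1,5]-sigmatropic shift of a boryl group around a cyclopentadiene ring.

Both members are built on the same frame: a five-membered carbon ring with two ring double bonds and one saturated ring carbon, which bears a hydrogen atom and a dimethylboryl group. In each reactant that saturated carbon is C8, its boron atom is B2, and the ring runs from C8 through C7, C3, C6 and C1 back to C8. In both reactions B2-C1 forms and B2-C8 breaks, so the boryl group passes from C8 to its ring neighbour C1. Within the ring, C8-C7 rises to a double bond and C6-C3 rises to a double bond, while C1-C6 drops to a single bond and C3-C7 drops to a single bond. The one group that is changed stands on C7: a carbon bearing a hydrogen atom and two methoxy groups in the dimethoxymethyl member, a bromine atom in the bromo member. C7 is bonded to C8, the atom from which boron departs, and is one ring atom removed from C1, the atom that receives it. Each product is an isomer of its reactant, with C1 as the saturated ring carbon bearing the boron atom and C7 still bearing the changed group.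

The kind of energy and the medium stay the same throughout: electronic energy, in the gas phase; a gap is called only where it is larger than 1.0 kcal/mol; the zero of both barriers is the reactant at its lowest located minimum; the energies at both levels rest on the geometries optimised at B3LYP-D3(BJ)/def2-SVP. The barriers at B3LYP-D3(BJ)/def2-SVP are 6.3 kcal/mol for the dimethoxymethyl member and 4.7 kcal/mol for the bromo member; between the two lies a gap of 1.6 kcal/mol, the bromo member being the lower. The dimethoxymethyl member's barrier stands at 5.1 kcal/mol and the bromo member's at 4.3 kcal/mol at ωB97M-V/def2-TZVP, a gap of 0.8 kcal/mol: too close to call. Between B3LYP-D3(BJ)/def2-SVP and ωB97M-V/def2-TZVP the two barriers move by -1.2 kcal/mol (the dimethoxymethyl member) and -0.4 kcal/mol (the bromo member); taken as the bromo member's barrier less the dimethoxymethyl member's, the gap is -1.6 kcal/mol at B3LYP-D3(BJ)/def2-SVP and -0.8 kcal/mol at ωB97M-V/def2-TZVP, a move of 0.8 kcal/mol. Taking the counted pairs of the class together, 71 pairs of 53 reactions, a single barrier moves by a median of 0.6 kcal/mol, the gap of a pair by a median of 0.6 kcal/mol, signs left aside; eight of ten gaps stay within 0.9 kcal/mol; counted over the 45 pairs whose gap is called at B3LYP-D3(BJ)/def2-SVP: the same order at ωB97M-V/def2-TZVP in 31, the other order in none, too close to call in 14; this pair is among those counted. Where a further pair of the class comes in, what the gap is at B3LYP-D3(BJ)/def2-SVP serves as the estimate at ωB97M-V/def2-TZVP, and eight of ten stay within 0.9 kcal/mol of that; a barrier's own median move, 0.6 kcal/mol, does not exceed a gap's 0.6 kcal/mol; how true either level is lies outside these numbers. Here the gap moves by 0.8 kcal/mol, which is within the allowance of 0.9 kcal/mol; the pair's order, called at B3LYP-D3(BJ)/def2-SVP, comes too close to call at ωB97M-V/def2-TZVP.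

How often such an estimate holds was counted on some computed cases of the class; for further cases it may hold less often.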